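`CN(C)C(=O)[C@@H:6]([CH3:3])[S@@:1](C)=[O:9]>>CN(C)C(=O)[CH:6]=[CH2:3].C[S:1][OH:9]`

`CCC[C@H:6]([CH3:3])[S@:1](C)=[O:9]>>CCC[CH:6]=[CH2:3].C[S:1][OH:9]`

Each of the two reactions drawn here, read from left to right, is a sulfoxide syn elimination.

The single change between the two structures lies on C6: the 1-(dimethylcarbamoyl)ethyl member carries a dimethylamide group there, joined through its carbonyl carbon, and the 2-pentyl member carries a propyl chain in the same place. Each reactant is a sulfoxide whose sulfur S1 bears a methyl group, the oxygen O9 and the secondary carbon C6. Besides S1 and the varied group, C6 holds one hydrogen and the methyl carbon C3, and H3 is one of the three hydrogens on C3. The varied group stands directly on a reacting atom, one that loses a bond, and two bonds away from S1. The same bonds change in both reactions: H3 passes from C3 to O9, so H3-O9 forms and H3-C3 breaks, and C6-S1 breaks in the same step. C3-C6 rises to a double bond, and S1-O9 drops to a single bond. S1 leaves with its methyl group and with O9, which now bears the former H3, as methanesulfenic acid. The other product is a terminal alkene with C3 as its methylene end and the varied group on C6.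

The energies in both media rest on the geometries optimised in the gas phase; gaps of 1.0 kcal/mol or less are left uncalled; a barrier means, for both members, the height above the reactant at its lowest located minimum; the barriers are given in electronic energy, all of them at B3LYP-D3(BJ)/def2-SVP. The 1-(dimethylcarbamoyl)ethyl member comes to a barrier of 25.4 kcal/mol in the gas phase, the 2-pentyl member to one of 23.2 kcal/mol: the 2-pentyl member has the lower barrier, by 2.2 kcal/mol. In a conductor-like polarizable continuum model of acetonitrile the barrier is 24.6 kcal/mol for the 1-(dimethylcarbamoyl)ethyl member and 25.9 kcal/mol for the 2-pentyl member, a gap of 1.3 kcal/mol with the 1-(dimethylcarbamoyl)ethyl member as the lower. Set against the gas phase, the conductor-like model of acetonitrile moves the 1-(dimethylcarbamoyl)ethyl member's barrier by -0.8 kcal/mol and the 2-pentyl member's by +2.7 kcal/mol; with its sign, as the 2-pentyl member's barrier less the 1-(dimethylcarbamoyl)ethyl member's, the gap reads -2.2 kcal/mol and then +1.3 kcal/mol: a move of 3.5 kcal/mol. Over 74 counted pairs, made of 69 reactions of this class, a barrier's move has a median size of 1.8 kcal/mol, a gap's move one of 0.5 kcal/mol, and eight of ten gaps move by no more than 1.5 kcal/mol; among the 59 pairs with a called gap in the gas phase the order is the same in the conductor-like model of acetonitrile for 53, the other way round for 2 and too close to call for 4; this pair is among those counted. Turning to a further pair of the class, the gap in the gas phase carries over to the conductor-like model of acetonitrile as it is, within 1.5 kcal/mol in eight cases of ten; a single barrier is another matter: its median move, 1.8 kcal/mol, is at least twice the gap's, 0.5 kcal/mol; these numbers leave aside how near the continuum model comes to the truth. This pair's gap moves by 3.5 kcal/mol, beyond the allowance of 1.5 kcal/mol; the pair's order turns: the 2-pentyl member has the lower barrier in the gas phase, the 1-(dimethylcarbamoyl)ethyl member in the conductor-like model of acetonitrile.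

How often such an estimate holds was counted on some computed cases of the class; for further cases it may hold less often.

With the geometries unchanged, a better level, ωB97M-V/def2-TZVP, gives gas-phase barriers of 37.3 kcal/mol for the 1-(dimethylcarbamoyl)ethyl member and 35.3 kcal/mol for the 2-pentyl member.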